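`C=C[N:9]=[N+:5]=[N-:2].Clc1ccc([C:4]#[CH:1])cc1`

Notes to self on the azide plus alkyne series. The one position that varies is the group on N9, and five groups go there: vinyl, ethyl, methoxymethyl, methyl and allyl. The alkyne stays the same throughout, `C#Cc1ccc(Cl)cc1`. Start with the vinyl member as drawn: `C=C[N:9]=[N+:5]=[N-:2].Clc1ccc([C:4]#[CH:1])cc1>>C=C[n:9]1[n:5][n:2][c:4](-c2ccc(Cl)cc2)[cH:1]1`.

Read the labels carefully. The azide chain runs N9, N5, N2, with the varied group on N9, the formal plus charge on N5 and the formal minus charge on N2. In the alkyne, C1 is the terminal carbon bearing hydrogen, and C4 bears the chlorophenyl ring. Two bonds form, N9-C1 and N2-C4, and the drawing marks none as breaking. C1-C4 is a triple bond in the alkyne and a ring bond in the product. The vinyl product is `C=C[n:9]1[cH:1][c:4](-c2ccc(Cl)cc2)[n:2][n:5]1`, with a five-membered triazole ring made of N9, N5, N2, C4 and C1. The varied group stays on N9, hydrogen sits on C1 and the chlorophenyl ring sits on C4. All five members make this same ring, and only the group on N9 differs.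

Where does the variation sit relative to the reacting atoms? Directly on one of them. N9 is one end of the new bond N9-C1. The other new bond starts at N2, at the opposite end of the azide chain, and N5 lies between N2 and N9. Every group therefore touches one new bond directly and reaches the other only through the chain.

Now the five azides, one at a time. In `C=C[N:9]=[N+:5]=[N-:2]` the carbon on N9 is one end of a carbon-carbon double bond. In `C[N:9]=[N+:5]=[N-:2]` that carbon is saturated and bears three hydrogens. In `CC[N:9]=[N+:5]=[N-:2]` it is saturated too and bears a methyl group. In `COC[N:9]=[N+:5]=[N-:2]` it bears an oxygen, and the oxygen carries a methyl group. In `C=CC[N:9]=[N+:5]=[N-:2]` the carbon on N9 is saturated and the double bond begins at the next carbon along.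

That gives a few ways to group them. By the carbon attached to N9, vinyl stands on one side and the four saturated carbons on the other. By the presence of a double bond, vinyl and allyl pair up, with the double bond one bond from N9 in vinyl and two bonds from N9 in allyl. Methyl and ethyl carry only carbon and hydrogen, and methoxymethyl is the one group with oxygen in it.

Open questions for the calculation: how high is the barrier for each member, do these groupings show up in the barriers, and which other quantity changes from member to member along with the barrier?

Here the level is ωB97M-V/def2-TZVP//B3LYP-D3(BJ)/def2-SVP in the gas phase, energies are told in electronic energy and a barrier is measured from the separated molecules, save where something else is named. Lined up, the five barriers stand in rising order of the barrier in electronic energy above the separated molecules at ωB97M-V/def2-TZVP//B3LYP-D3(BJ)/def2-SVP in the gas phase: the ethyl member, 19.9 kcal/mol, and the methoxymethyl member, 19.9 kcal/mol, and the allyl member, 20.0 kcal/mol, and the methyl member, 20.2 kcal/mol, about the same; the vinyl member, 21.4 kcal/mol. Between them the members span a range of 1.5 kcal/mol between the lowest and the highest value of the barrier in electronic energy above the separated molecules at ωB97M-V/def2-TZVP//B3LYP-D3(BJ)/def2-SVP in the gas phase in the series.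

One quantity at a time from here. What does the whole reaction give, from the separate azide and alkyne to the triazole? The five members stand in rising order of the reaction energy in electronic energy between the separate, relaxed molecules of the two sides at ωB97M-V/def2-TZVP//B3LYP-D3(BJ)/def2-SVP in the gas phase: the ethyl member, -76.2 kcal/mol, and the methyl member, -76.2 kcal/mol, and the allyl member, -75.9 kcal/mol, and the methoxymethyl member, -75.2 kcal/mol, about the same; the vinyl member, -73.0 kcal/mol.

Next a length. N2-C4 is the new bond at the end of the chain away from the varied group. How long is it at the transition state in each member? Across the five, in rising order of the length of N2-C4 at the transition state: the vinyl member, 2.22 Å; the methoxymethyl member, 2.26 Å, and the allyl member, 2.27 Å, and the methyl member, 2.27 Å, and the ethyl member, 2.28 Å, about the same. And how does it compare with N9-C1 inside a single member? For vinyl, N2-C4 at the transition state of the vinyl member, 2.22 Å, is longer than N9-C1, 2.17 Å. Turning to ethyl, N9-C1 at the transition state of the ethyl member, 2.14 Å, is shorter than N2-C4, 2.28 Å.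

Bond orders come in now. Bond orders are Wiberg bond orders in the IAO basis, at B3LYP-D3(BJ)/def2-SVP. Those were lengths, so how far have the two new bonds come in terms of bond order? On average the two forming bonds stand at 22% of their change in bond order at the transition state of the vinyl member, and on average the two forming bonds stand at 21% of their change in bond order at the transition state of the ethyl member. Where do the transition states stand on the path? The transition state is early in all five members.

Within a member, has one of the two new bonds come further than the other? Vinyl and allyl make a useful pair to check, given their shared double bond. N9-C1 and N2-C4 are about equally far along at the transition state of the vinyl member, and at the transition state of the allyl member, N9-C1 and N2-C4 are about equally far along.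

One more number to note for each member: how evenly do the two new bonds change? The calculation has a synchronicity of 0.98 at the transition state of the vinyl member, a synchronicity of 0.94 at the transition state of the allyl member and a synchronicity of 0.93 at the transition state of the methyl member. The remaining two stand at a synchronicity of 0.93 at the transition state of the methoxymethyl member and a synchronicity of 0.92 at the transition state of the ethyl member.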